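How high is the barrier of the step `C[C:7]1=[C:6](c2ccc(Br)cc2)[CH2:3]C[CH2:1]1>>C[C:7]1=[CH:1]C[CH:3]=[C:6]1c1ccc(Br)cc1.[H][H]`, and what does it come to at other levels of theory on the same optimised structures?

The bonds to be made and broken are these: H3-H1 forms, H3-C3 breaks and C1-H1 breaks. Both hydrogens that leave stand on ring carbons, and these two carbons, C1 and C3, are linked through the methylene group of the five-membered ring. C3 is bonded to C6, which carries the bromophenyl group, and C1 is bonded to C7, which carries the methyl group. In the drawing, C3-C6 rises to a double bond, C7-C1 rises to a double bond and C6-C7 drops to a single bond. The ring of the product therefore holds two carbon-carbon double bonds, and dihydrogen stands apart from it.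

As drawn, from left to right, this step is a loss of dihydrogen from a five-membered ring (a 1,4-elimination across the ring).

Three questions are open. How high does the saddle point stand above the reactant? What barrier and what reaction energy does each level give? How far does each barrier lie from the one at the level of the geometry?

The saddle point and the minima on both sides were optimised at B3LYP-D3(BJ)/def2-SVP, and every other level here is a single point on those structures. To begin with the energies, here the level is B3LYP-D3(BJ)/def2-SVP in the gas phase, energies are told in electronic energy and a barrier is measured from the reactant at its lowest located minimum, save where something else is named.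

The optimised structures give a barrier of 61.0 kcal/mol above the reactant at its lowest located minimum, in electronic energy at B3LYP-D3(BJ)/def2-SVP in the gas phase. The single point with the basis set changed gives a barrier of 61.2 kcal/mol above the reactant at its lowest located minimum, in electronic energy at B3LYP-D3(BJ)/def2-TZVP//B3LYP-D3(BJ)/def2-SVP in the gas phase. The single point with the functional changed gives a barrier of 61.6 kcal/mol above the reactant at its lowest located minimum, in electronic energy at PBE0-D3(BJ)/def2-SVP//B3LYP-D3(BJ)/def2-SVP in the gas phase. The last single point, where functional and basis set both differ, gives a barrier of 64.6 kcal/mol above the reactant at its lowest located minimum, in electronic energy at ωB97M-V/def2-TZVP//B3LYP-D3(BJ)/def2-SVP in the gas phase.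

Now the reaction energies, in the same sequence. The optimised structures give a reaction energy that comes to 33.5 kcal/mol between the separate, relaxed molecules of the two sides, in electronic energy at B3LYP-D3(BJ)/def2-SVP in the gas phase. With the basis set changed, the step has a reaction energy that comes to 30.7 kcal/mol between the separate, relaxed molecules of the two sides, in electronic energy at B3LYP-D3(BJ)/def2-TZVP//B3LYP-D3(BJ)/def2-SVP in the gas phase. With the functional changed, it has a reaction energy that comes to 37.8 kcal/mol between the separate, relaxed molecules of the two sides, in electronic energy at PBE0-D3(BJ)/def2-SVP//B3LYP-D3(BJ)/def2-SVP in the gas phase. The last single point gives a reaction energy that comes to 33.3 kcal/mol between the separate, relaxed molecules of the two sides, in electronic energy at ωB97M-V/def2-TZVP//B3LYP-D3(BJ)/def2-SVP in the gas phase.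

That leaves the distance of each barrier from the one at the level of the geometry, level by level. With the basis set changed, from B3LYP-D3(BJ)/def2-SVP to B3LYP-D3(BJ)/def2-TZVP//B3LYP-D3(BJ)/def2-SVP the barrier, counted from the reactant at its lowest located minimum, moves by 0.2 kcal/mol: the two values count as about the same; both barriers are in electronic energy in the gas phase. With the functional changed, from B3LYP-D3(BJ)/def2-SVP to PBE0-D3(BJ)/def2-SVP//B3LYP-D3(BJ)/def2-SVP the barrier, counted from the reactant at its lowest located minimum, moves by 0.6 kcal/mol: the two values count as about the same; both barriers are in electronic energy in the gas phase. For the last single point, from B3LYP-D3(BJ)/def2-SVP to ωB97M-V/def2-TZVP//B3LYP-D3(BJ)/def2-SVP the barrier, counted from the reactant at its lowest located minimum, rises by 3.6 kcal/mol; both barriers are in electronic energy in the gas phase.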